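Look at `[H]/[N:1]=[C:4](\N)[CH2:2]/[CH:5]=C\O>>N[C:4]([NH:1]/[CH:5]=C\O)=[CH2:2]`: you have to make N1-C5 and you have to break C5-C2. The class of this step gathers steps that start from one molecule, drawn from a public data set and recomputed at one level, in each of which, as here, a carbon-nitrogen bond forms, a carbon-carbon bond breaks, a carbon-carbon single bond becomes a double bond and a carbon-nitrogen double bond becomes a single bond. Membership goes by the changing bonds and by which of them share an atom, not by what else the molecule bears; the largest member has 10 non-hydrogen atoms. What do you have at the start? The reactant is one open chain, an amidine. C4 is the amidine carbon: it bears an amino group, holds N1 by a double bond and is joined to C2 by a single bond. N1 carries one hydrogen. C2 is a methylene group between C4 and C5. And C5? It is a vinyl carbon with one hydrogen, double-bonded to a further carbon, and that carbon bears a hydroxyl group and one hydrogen, which makes this end of the chain an enol. Now the changes, bond by bond. C5-C2 breaks and N1-C5 forms. C4-C2 rises to a double bond, and N1-C4 drops to a single bond. Which atoms take part? N1, C4, C2 and C5, and at the saddle point these reacting atoms form a ring of four atoms. What is new in the product? N1 now bears C5 as well as C4 and its hydrogen, and C2, a terminal methylene group, ends the chain at C4. In this class one molecule passes through the saddle point; its barriers here are measured from the minimum at the reactant end of the path, at B3LYP-D3(BJ)/def2-SVP, gas phase, on that level's own geometries and harmonic frequencies. To the electronic barrier is added the change in zero-point energy, the energy that a molecule's vibrations keep even at absolute zero. For this step the calculation gives 74.3 kcal/mol in electronic energy and 72.1 kcal/mol with zero-point energy: its correction is -2.2 kcal/mol. 281 steps of the class are counted: their median correction is -2.1 kcal/mol, and four of five run from -3.2 kcal/mol to -1.4 kcal/mol; this step's correction lies inside that range. The rule to carry over: electronic barrier less 2.1 kcal/mol gives the barrier with zero-point energy, within 1.1 kcal/mol for at least four in five counted steps. Here: 74.3 kcal/mol less 2.1 kcal/mol leaves 72.2 kcal/mol, against 72.1 kcal/mol computed: 0.1 kcal/mol apart, inside the margin.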